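Start from the drawing: `COC(=O)C[N+:4](=[CH2:2])[O-:6].C[Se][CH:7]=[CH2:9]>>COC(=O)C[N:4]1[CH2:2][C@H:7]([Se]C)[CH2:9][O:6]1`. On the left, N4 carries the formal plus charge, a double bond to the methylene end C2 and the oxygen O6 with its formal minus charge. Its third substituent is a methylene that leads on to the methyl ester group, which puts the ester one carbon away from N4. In the partner, C7 bears the methylseleno group and C9 is the bare methylene end. As drawn, from left to right, this step is a 1,3-dipolar cycloaddition of a nitrone to an alkene. C2-C7 and O6-C9 are the two new bonds, C2-N4 drops to a single bond, and C7-C9 drops to a single bond. The product is a five-membered ring with its nitrogen and oxygen joined to each other. The saddle point here is the exo one, its reacting atoms forming a ring of five atoms.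

Now, what does the barrier of this one saddle point amount to? How high is it in bare electronic energy, and where does it stand for each further kind of energy? How far do other levels on the same geometries move it? What do the continuum media do to it?

The convention for these notes: what follows is electronic energy at ωB97M-V/def2-TZVP on geometries from B3LYP-D3(BJ)/def2-SVP in the gas phase, with each barrier counted from the separated molecules, wherever nothing else is named. This saddle point carries a 13.5 kcal/mol barrier above the separated molecules, in electronic energy at ωB97M-V/def2-TZVP//B3LYP-D3(BJ)/def2-SVP in the gas phase.

Now up the ladder of energy kinds, one rung at a time. The first rung carries a 15.2 kcal/mol barrier above the separated molecules, in electronic energy with zero-point energy at ωB97M-V/def2-TZVP//B3LYP-D3(BJ)/def2-SVP in the gas phase. The next rung carries a 14.5 kcal/mol barrier above the separated molecules, in enthalpy at ωB97M-V/def2-TZVP//B3LYP-D3(BJ)/def2-SVP in the gas phase. The free energy of activation is the difference in Gibbs free energy between the transition state and the reactants at a given temperature and standard state, the quantity that enters the rate constant. The saddle point then carries a 28.4 kcal/mol barrier above the separated molecules, in free energy (harmonic, 1 atm) at ωB97M-V/def2-TZVP//B3LYP-D3(BJ)/def2-SVP in the gas phase. Swapping the treatment of the low modes gives a 29.1 kcal/mol barrier above the separated molecules, in free energy (low modes after Grimme, 1 atm) at ωB97M-V/def2-TZVP//B3LYP-D3(BJ)/def2-SVP in the gas phase. The standard state is the last switch, and changing it brings a 26.5 kcal/mol barrier above the separated molecules, in free energy (harmonic, 1 M) at ωB97M-V/def2-TZVP//B3LYP-D3(BJ)/def2-SVP in the gas phase. Its counterpart, with the low modes treated the other way, is a 27.2 kcal/mol barrier above the separated molecules, in free energy (low modes after Grimme, 1 M) at ωB97M-V/def2-TZVP//B3LYP-D3(BJ)/def2-SVP in the gas phase.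

Back to bare electronic energy, now with the same geometries and other levels: with the saddle point and the minima on both sides kept as optimised at B3LYP-D3(BJ)/def2-SVP, the barrier in electronic energy above the separated molecules in the gas phase comes to 7.7 kcal/mol at B3LYP-D3(BJ)/def2-SVP, 16.2 kcal/mol at B3LYP/6-31G(d), 13.1 kcal/mol at B3LYP-D3(BJ)/def2-TZVP, 14.2 kcal/mol at M06-2X/def2-TZVP and 13.5 kcal/mol at ωB97M-V/def2-TZVP. Taken against the level of the geometry, going from B3LYP-D3(BJ)/def2-SVP to B3LYP/6-31G(d)//B3LYP-D3(BJ)/def2-SVP, in electronic energy in the gas phase, raises the barrier, counted from the separated molecules, by 8.5 kcal/mol. Likewise, going from B3LYP-D3(BJ)/def2-SVP to B3LYP-D3(BJ)/def2-TZVP//B3LYP-D3(BJ)/def2-SVP, in electronic energy in the gas phase, raises the barrier, counted from the separated molecules, by 5.4 kcal/mol. And going from B3LYP-D3(BJ)/def2-SVP to M06-2X/def2-TZVP//B3LYP-D3(BJ)/def2-SVP, in electronic energy in the gas phase, raises the barrier, counted from the separated molecules, by 6.5 kcal/mol.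

Continuum media come last, each in two models. At B3LYP-D3(BJ)/def2-SVP, in electronic energy, a conductor-like polarizable continuum model of acetonitrile in place of the gas phase raises the barrier, counted from the separated molecules, by 4.0 kcal/mol. Beside it, at B3LYP-D3(BJ)/def2-SVP, in electronic energy, the SMD (solvation model based on density) continuum model of acetonitrile in place of the gas phase raises the barrier, counted from the separated molecules, by 3.2 kcal/mol. Then the other medium: at B3LYP-D3(BJ)/def2-SVP, in electronic energy, a conductor-like polarizable continuum model of toluene in place of the gas phase raises the barrier, counted from the separated molecules, by 2.1 kcal/mol. Its second model gives this: at B3LYP-D3(BJ)/def2-SVP, in electronic energy, the SMD (solvation model based on density) continuum model of toluene in place of the gas phase raises the barrier, counted from the separated molecules, by 1.8 kcal/mol.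

Where does the step lead? The path ends in a reaction energy that comes to -22.6 kcal/mol between the minima at the two ends of the path, in electronic energy at B3LYP-D3(BJ)/def2-SVP in the gas phase. The step delivers a reaction energy that comes to -29.2 kcal/mol between the minima at the two ends of the path, in electronic energy at ωB97M-V/def2-TZVP//B3LYP-D3(BJ)/def2-SVP in the gas phase.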